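Two molecules meet in this step: `[CH:8]#[N+:5][S-:2].C[C:4](C)=[CH:9]c1ccc(Cl)cc1>>C[C:4]1(C)[S:2][N:5]=[CH:8][C@H:9]1c1ccc(Cl)cc1`. In the three-atom partner, C8 carries one hydrogen and no other group, N5 stands in the middle with a formal positive charge, and S2 stands at the other end with a formal negative charge and nothing further attached. In the alkene, C4 carries two methyl groups and no hydrogen, while C9 carries one hydrogen and a para-chlorophenyl ring. The chlorine stands on that ring opposite the carbon joined to C9. Across the arrow, C8 becomes bonded to C9 and S2 to C4, so the two alkene carbons are linked to the two ends of the three-atom unit. Two bonds form: C8-C9 joins the carbon with one hydrogen to the carbon with the aryl ring, and S2-C4 joins sulfur to the carbon with the two methyl groups. C9-C4, drawn double in the alkene, drops to a single bond, and C8-N5, drawn triple on the left, is drawn double on the right. The product `C[C:4]1(C)[S:2][N:5]=[CH:8][C@H:9]1c1ccc(Cl)cc1` holds a five-membered ring, with two methyl groups on one ring carbon and the aryl ring on the neighbouring ring carbon. The product as drawn has one stereocentre, C9.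

As drawn, from left to right, this step is a 1,3-dipolar cycloaddition of a nitrile sulfide to an alkene.

Two things stay open: where the transition state lies and how high the barrier is. Along the path, energies are given in electronic energy at B3LYP-D3(BJ)/def2-SVP in the gas phase, unless something else is named, and a barrier is counted from the complex of the two partners. Throughout, by bond order is meant the Wiberg bond order in the IAO basis. The path runs in one stage.

Where does the transition state lie? The transition state comes at 27% of the stretch of the path in which the bonds change. Judged by how far the bond changes have come, the transition state is early.

How high is the barrier? The calculation gives a barrier in electronic energy above the complex of the two partners at B3LYP-D3(BJ)/def2-SVP in the gas phase that comes to 13.1 kcal/mol. Beside it stands a barrier in electronic energy above the complex of the two partners at ωB97M-V/def2-TZVP//B3LYP-D3(BJ)/def2-SVP in the gas phase that comes to 16.2 kcal/mol.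

The pairs to look at are C8 with C9 and S2 with C4. 26% into the stretch of the path in which the bonds change, the electronic energy at B3LYP-D3(BJ)/def2-SVP in the gas phase stands at 13.1 kcal/mol above the complex of the two partners; C8-C9 is 2.22 Å long (bond order 0.28), S2-C4 is 2.87 Å long (0.21). The same two pairs, C8 with C9 and S2 with C4, are the ones to read again. 96% into that stretch the energy stands at -25.7 kcal/mol; C8-C9 is 1.54 Å long (bond order 0.96), S2-C4 is 2.15 Å long (0.83). The point at 96% of that stretch is not the path's end: its energy stands 10.5 kcal/mol above the minimum at the product end of the path. The step carries a reaction energy in electronic energy between the minima at the two ends of the path at B3LYP-D3(BJ)/def2-SVP in the gas phase that comes to -36.2 kcal/mol. B3LYP-D3(BJ)/def2-SVP puts this step's reaction energy too high: on the same geometries ωB97M-V/def2-TZVP gives -45.5 kcal/mol.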